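The forecaster thought first of a cycloaddition that closes a six-membered carbon ring. We draw what it saw: `F/[CH:4]=[CH:5]/[CH:6]=[CH2:2].O=C/[CH:3]=[CH:7]/C(F)(F)F>>O=C[C@@H:3]1[CH2:2][CH:6]=[CH:5][C@H:4](F)[C@H:7]1C(F)(F)F`. To fix names, partner A is `[CH2:2]=[CH:6]/[CH:5]=[CH:4]/F`, which bears C2, C4, C5 and C6, and partner B is `O=C/[CH:3]=[CH:7]/C(F)(F)F`, which bears C3 and C7. As drawn, C4 carries the fluorine and C2 is the methylene end of the same molecule. On the other molecule C3 sits next to the aldehyde group, and C7 carries the trifluoromethyl group. C2-C3 forms and C4-C7 forms, and these are the two new bonds of the ring.

Now its reasoning. The forecaster reasoned that the fluorine should push electron density toward C2 and not toward C4. It thought that the aldehyde group should pull density from C7 and leave C3 the less depleted carbon. The forecaster concluded that the natural pairing would join C2 with C7, and that the required bonds would run against that polarity. It expected the barrier to be higher than that of a simple activated cycloaddition for this reason. The forecaster argued that the bond between the two substituted carbons should be the longer one at the saddle point, and that the bond at the methylene end should be the shorter one. It judged that the transition state should be central.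

We turn to the optimised saddle point, where the reacting atoms form a ring of six atoms in the endo arrangement, with the aldehyde carbonyl group s-cis to the reacting C3-C7 double bond. Along the reaction coordinate the path runs in one stage. We start at the methylene end, where the geometry has C2-C3 measuring 2.37 Å at the transition state. On that distance, the forecast of 2.20 Å for C2-C3 came out 0.17 Å too short. At the fluorinated end we find C4-C7 measuring 2.18 Å. The forecast of 2.42 Å for C4-C7 came out 0.24 Å too long.

Lengths alone do not tell us how much bonding there is, and we want bond orders for that. A word on definitions: the bond orders are of Wiberg's kind, in the IAO basis and the charges are IAO charges, at B3LYP-D3(BJ)/def2-SVP. With these, C2-C3 has covered 27% of the way to its product bond order at the transition state, and C4-C7 has covered 38% of the way to its product bond order. For the pair, the two forming bonds have made 32% of their change in bond order on average. As to where the saddle point lies between the two ends, the blind forecast that the transition state would be central does not hold: this is an early transition state.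

Some electron flow goes with this. Across the two fragments, partner A has given up 0.16 e of charge at the transition state. The frontier orbitals give us a gap of 3.7 eV from the HOMO of partner A to the LUMO of partner B at B3LYP-D3(BJ)/def2-SVP.

What remains on the board is the height of the climb. The convention comes once: unless something else is named, an energy here is an enthalpy at ωB97M-V/def2-TZVP on geometries from B3LYP-D3(BJ)/def2-SVP in the gas phase, and a barrier is counted from the separated molecules. We split the electronic energy at the saddle point into its parts. Bending the fluorinated molecule takes 18.6 kcal/mol of electronic energy to distort partner A into its transition-state shape at B3LYP-D3(BJ)/def2-SVP in the gas phase. Its counterpart needs 11.5 kcal/mol of electronic energy to distort partner B into its transition-state shape at B3LYP-D3(BJ)/def2-SVP in the gas phase. Against these stands an electronic interaction energy of -22.7 kcal/mol between the two distorted partners at the transition state at B3LYP-D3(BJ)/def2-SVP in the gas phase. On the geometry level itself the calculation has a barrier in electronic energy above the separated molecules at B3LYP-D3(BJ)/def2-SVP in the gas phase that comes to 7.3 kcal/mol. The ring closure as a whole comes with a reaction energy in enthalpy between the separate, relaxed molecules of the two sides at ωB97M-V/def2-TZVP//B3LYP-D3(BJ)/def2-SVP in the gas phase that comes to -43.5 kcal/mol. Then the quantity that was asked for, where we arrive at a barrier in enthalpy above the separated molecules at ωB97M-V/def2-TZVP//B3LYP-D3(BJ)/def2-SVP in the gas phase that comes to 15.7 kcal/mol. Against this number, the blind forecast of 22.5 kcal/mol for the barrier in enthalpy above the separated molecules at ωB97M-V/def2-TZVP//B3LYP-D3(BJ)/def2-SVP in the gas phase came out 6.8 kcal/mol too high.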